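The bonds to be made and broken carry the labels of `C[c:7]1[n:4][n:8][cH:5][n:11][n:2]1.CS(=O)(=O)[C:10](C)=[CH2:1]>>CS(=O)(=O)[C@:10]1(C)[C@H:5]2[N:8]=[N:4][C@:7](C)([N:2]=[N:11]2)[CH2:1]1`. As drawn, from left to right, this step is a Diels-Alder reaction of an azine with an alkene. Two bonds form, C7-C1 and C5-C10, and as drawn no bond breaks. The azine is a six-membered ring of four nitrogen atoms and two carbon atoms, in the sequence C7, N4, N8, C5, N11, N2, so a pair of bonded nitrogen atoms separates the two ring carbons on either side. C7 bears a methyl group and C5 bears a hydrogen. The alkene carries its double bond between C1 and C10. C1 is a methylene end, and C10 bears a methyl group and a methylsulfonyl group, attached through sulfur. The new bond C7-C1 joins the ring carbon with the methyl group to the methylene end. The new bond C5-C10 joins the ring carbon with the hydrogen to the alkene carbon with the methylsulfonyl group. C1-C10 drops to a single bond. Each of C7-N2, C7-N4, N11-C5 and N8-C5 drops to a single bond. N2-N11 rises to a double bond, and N4-N8 rises to a double bond. The product is bicyclic: C5 and C7 are now bridgeheads, linked by three bridges of two atoms each, and the bridges are N4-N8, N2-N11 and C1-C10. C10 now bears four carbon or sulfur substituents, and the drawn product has a defined configuration at C5, C7 and C10. Both barriers are electronic energies in the gas phase, counted from the separated molecules, on geometries from B3LYP-D3(BJ)/def2-SVP. Between M06-2X/def2-TZVP and ωB97M-V/def2-TZVP this step's barrier moves by +0.1 kcal/mol: from 16.2 kcal/mol to 16.3 kcal/mol. The 221 steps of its class computed alike show +0.3 kcal/mol in the median for that change, eight of ten between -0.1 kcal/mol and +0.6 kcal/mol: this step lies inside that span. Between M06-2X/def2-TZVP and ωB97M-V/def2-TZVP the class's median move is small, +0.3 kcal/mol: on a next step of this class computed alike it is the allowance that counts: 0.4 kcal/mol around the barrier at M06-2X/def2-TZVP with the median added, as in eight of ten or more of these steps. For this step too the sum came within the allowance: 16.5 kcal/mol, 0.2 kcal/mol from its barrier at ωB97M-V/def2-TZVP.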